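In `COC(OC)[C:8](/[CH:4]=[N:5]/C)=[CH:7]/[O:1][C:3](C)=O>>COC(OC)/[C:8](=[CH:4]/[N:5](C)[C:3](C)=O)[CH:7]=[O:1]`, the molecule on the left carries an acetyl group on O1, and O1 is joined to C7, a carbon with one hydrogen and a double bond to C8. C8 bears a dimethoxymethyl group and is also joined to C4, which has one hydrogen and a double bond to N5, and N5 carries a methyl group. The step drawn here, read from left to right, is a 1,5-shift of an acyl group from oxygen to nitrogen. The reactant is an enol acetate with an imine on the carbon next to the enol carbon, and the atoms O1, C7, C8, C4 and N5 form an open chain. The bond N5-C3 forms and the bond O1-C3 breaks. C7-O1 rises to a double bond and C4-C8 rises to a double bond, while N5-C4 drops to a single bond and C8-C7 drops to a single bond. In the product, N5 is bonded to three carbons, C3, C4 and its methyl carbon, and is the nitrogen of an amide. C7 and O1 form an aldehyde group on C8. Every barrier is taken from the reactant at its lowest located minimum; all barriers rest on electronic energies from B3LYP-D3(BJ)/def2-SVP; the structures are the gas-phase ones throughout, and a solvent model is laid on them in single-point calculations. This step has a barrier of 9.6 kcal/mol in the gas phase and one of 9.5 kcal/mol in a conductor-like polarizable continuum model of toluene; the shift with the change of medium is -0.1 kcal/mol. Taking the 155 counted steps of the class together, the same change of medium shifts the barrier by -0.9 kcal/mol in the median, and by -1.5 kcal/mol to -0.2 kcal/mol in eight of ten; this step belongs to those counted and lies above that span. Where a further step of this class comes in, the class's rule gives that step's barrier in the conductor-like model of toluene as the one in the gas phase less 0.9 kcal/mol, in most cases within 0.7 kcal/mol, the span's greatest distance from the median; the margin takes up the spread of the shift: how near a continuum model comes to a real solvent is another matter; with 0.7 kcal/mol of margin on 0.9 kcal/mol, eight cases of ten share the sign of the shift, while its size runs from -1.5 kcal/mol to -0.2 kcal/mol. Taking this step as the case, 9.6 kcal/mol less 0.9 kcal/mol is 8.7 kcal/mol; in the conductor-like model of toluene the calculation finds 9.5 kcal/mol, so that 0.8 kcal/mol lies between the two, outside the margin; the barrier in the gas phase, left as it is, lies 0.1 kcal/mol from the value computed in the conductor-like model of toluene: nearer than the rule's estimate.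

How often such an estimate holds was counted on some computed cases of the class; for further cases it may hold less often.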